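A: Start with the two reactants as drawn, `C/[N:9]=[CH:3]/[CH:1]=[CH:7]\[O:2][C:4](=O)c1ccc(Cl)cc1` and `C/[N:9]=[CH:3]/[CH:1]=[CH:7]\[O:2][C:4](=O)C[Si](C)(C)C`. Both have the same chain. N9 carries a methyl group and is doubly bonded to C3. C3 is joined to C1, C1 is doubly bonded to C7, and C7 carries O2, the ester oxygen. O2 is bonded to the carbonyl carbon C4.

B: And where do the two reactions differ?

A: On C4 itself. One member has a 4-chlorophenyl group there, the other a (trimethylsilyl)methyl group. Here is the reaction with its labels: `C/[N:9]=[CH:3]/[CH:1]=[CH:7]\[O:2][C:4](=O)c1ccc(Cl)cc1>>C[N:9](/[CH:3]=[CH:1]\[CH:7]=[O:2])[C:4](=O)c1ccc(Cl)cc1`. The acyl unit passes from O2 to N9: N9-C4 forms and O2-C4 breaks. The changed group therefore stands directly on the atom that gains one bond and loses another.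

B: What happens along the chain?

A: C7-O2 rises to a double bond and C3-C1 rises to a double bond. N9-C3 drops to a single bond and C1-C7 drops to a single bond.

B: Then three questions are open. What does the swap on C4 do to the barrier? What do the two transition states look like? Where does each step end?

A: For the energies, barriers are counted from the reactant at its lowest located minimum; unless something else is named they are given in electronic energy, in the gas phase, at ωB97M-V/def2-TZVP//B3LYP-D3(BJ)/def2-SVP. In the calculation, going from the (trimethylsilyl)methyl member to the 4-chlorophenyl member lowers the barrier in electronic energy above the reactant at its lowest located minimum at ωB97M-V/def2-TZVP//B3LYP-D3(BJ)/def2-SVP in the gas phase by 2.4 kcal/mol, from 16.7 kcal/mol to 14.3 kcal/mol.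

B: Now the transition states. Here by bond order is meant the Wiberg bond order in the IAO basis, by charge the IAO charge, at B3LYP-D3(BJ)/def2-SVP. The group stands on C4, and the new bond to that atom is N9-C4. How far has it come in each member? Then how far has O2-C4 come, and what charges sit on the reacting atoms?

A: Setting the two computed saddle points side by side, the two members are about the same in the mean share of their change in bond order that the two forming and breaking bonds have made, the charge on N9, the charge on O2 and the charge on C4, all at the transition state.

B: Where do they stand on the path?

A: The transition state is early in both members.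

B: How evenly do the bonds change in each?

A: On that measure, the synchronicity at the transition state of the 4-chlorophenyl member, 0.79, is smaller than that at the transition state of the (trimethylsilyl)methyl member, 0.85.

B: Now the far end of the path, `C[N:9](/[CH:3]=[CH:1]\[CH:7]=[O:2])[C:4](=O)c1ccc(Cl)cc1` and `C[N:9](/[CH:3]=[CH:1]\[CH:7]=[O:2])[C:4](=O)C[Si](C)(C)C`. N9 carries the acyl group in both, and O2 is a carbonyl oxygen on C7. How do the two products compare with their reactants?

A: For the two steps, the reaction energy in electronic energy between the separate, relaxed molecules of the two sides at ωB97M-V/def2-TZVP//B3LYP-D3(BJ)/def2-SVP in the gas phase for the (trimethylsilyl)methyl member, -3.3 kcal/mol, and that for the 4-chlorophenyl member, -3.3 kcal/mol, are about the same.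

B: What do the barriers look like with the method that produced the geometries?

A: With that method, the barrier in electronic energy above the reactant at its lowest located minimum at B3LYP-D3(BJ)/def2-SVP in the gas phase for the (trimethylsilyl)methyl member, 13.7 kcal/mol, and that for the 4-chlorophenyl member, 12.8 kcal/mol, are about the same.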